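On the board we have two molecules. One is a furan, a five-membered ring with one ring oxygen and two drawn double bonds, carrying a methoxy group on a carbon next to that oxygen. The other is an aldehyde whose carbonyl carbon hangs on a cyclopropyl ring. `CO[c:4]1o[cH:6][cH:7][cH:5]1.C1CC1[CH:1]=[O:2]>>CO[C@:4]12O[C@H:6]([CH:7]=[CH:5]1)[O:2][C@H:1]2C1CC1` Partner A is `CO[c:4]1[cH:5][cH:7][cH:6]o1`, which bears C4, C5, C6 and C7, and partner B is `[O:2]=[CH:1]C1CC1`, which bears C1 and O2. In the product the aldehyde's carbon and oxygen bridge the two furan carbons that flank the ring oxygen: C4-C1 forms and C6-O2 forms, and no bond breaks. The reacting atoms form a ring of six atoms at the transition state, and its shape is exo. For the furan and the aldehyde, at the reactant end of the path the two partners lie side by side in one complex.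

Bond by bond, the Wiberg order (IAO basis, at B3LYP-D3(BJ)/def2-SVP) at the reactant end of the path, then at the transition state, then at the product end: C4-C1 0.00, 0.52, 0.90; C6-O2 0.00, 0.42, 0.92; C5-C7 1.24, 1.62, 1.91; C4-C5 1.53, 1.15, 0.97; C7-C6 1.66, 1.23, 0.98; C1-O2 1.87, 1.33, 0.94.

We look at the two new bonds, one from carbon to carbon and one from carbon to oxygen. The synchronicity at the transition state is 0.88: it is counted only over the bonds that form or break (C4-C1 and C6-O2), not over those that only change their order, and 1 would mean that all of them have gone through the same share of their change in bond order.

In the same order, the labelled atoms' IAO charges, at B3LYP-D3(BJ)/def2-SVP, in e: C4 0.37, 0.34, 0.38; C5 -0.28, -0.16, -0.15; C7 -0.19, -0.17, -0.17; C6 -0.02, 0.17, 0.26; C1 0.27, 0.11, 0.06; O2 -0.40, -0.47, -0.41.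

C1 is the carbonyl carbon of the aldehyde, with the cyclopropyl ring on one side and O2 on the other, and in the product it is bonded to the furan carbon that carries the methoxy group. In the calculation, among the labelled atoms C1 has become more negative by 0.16 e on the way to the transition state, more than any other. C6 is the furan carbon that bears a hydrogen and sits next to the ring oxygen, opposite the methoxy-bearing carbon; in the product it holds two oxygens, the ring one and O2. On our board we mark it, and the largest shift toward positive charge among the labelled atoms on the way to the transition state is C6's: 0.19 e. For the timing of the charges on these six atoms, by the transition state the larger part of the shift in charge on the labelled atoms has taken place. Now we draw a line on the board between the furan with its methoxy group and the aldehyde with its cyclopropyl ring: partner A has given up 0.28 e of charge at the transition state. For the joining of the furan carbons to the carbonyl group the computed path shows a 30.6 kcal/mol barrier in electronic energy above the separated molecules at ωB97M-V/def2-TZVP//B3LYP-D3(BJ)/def2-SVP in the gas phase.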